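How high is the barrier of the step `CC(C)[N-:4]/[N+:5](C)=[N:3]/C.FC(F)(F)[C:7]#[CH:8]>>CC(C)[N:4]1[N:5](C)[N:3](C)[C:7](C(F)(F)F)=[CH:8]1`, how long are the forming bonds N3-C7 and N4-C8 at its transition state, and where on the path does that transition state stand?

The forecaster reasoned from the drawn structures that the anionic N4 should be the nucleophilic end of the three-nitrogen dipole. The forecaster reasoned that the neighbouring trifluoromethyl group should make C8 the electrophilic end of the triple bond, and that N4 should reach for it.

The step drawn here, read from left to right, is a 1,3-dipolar cycloaddition of an azimine to an alkyne. Partner A is `C/[N:3]=[N+:5](\C)[N-:4]C(C)C`, which bears N3, N4 and N5, and partner B is `[CH:8]#[C:7]C(F)(F)F`, which bears C7 and C8. As drawn, N4 carries the isopropyl group, N3 and N5 carry a methyl group each, C7 carries the trifluoromethyl group and C8 carries a hydrogen. Two new bonds form, N3-C7 and N4-C8, and the ring of the product holds five atoms: N3, N4, N5, C7 and C8. In the product, C7 and C8 are joined by a double bond, and the N3-N5 double bond has become a single bond.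

The forecaster expected the pairing of N4 with C8 to be the more advanced one at the transition state, so N4-C8 should be the shorter forming bond and N3-C7 should stay somewhat longer. The forecaster judged that the azimine should have a high-lying filled orbital and that the trifluoromethyl group should bring down the empty orbital of the alkyne. The forecaster concluded that the frontier gap should be small and that this should keep the barrier down. The forecaster reasoned that a strongly exothermic step should reach its transition state early, with both forming bonds still long.

For the calculation, energies are given in electronic energy at ωB97M-V/def2-TZVP//B3LYP-D3(BJ)/def2-SVP in the gas phase, unless something else is named, and a barrier is counted from the separated molecules. How do the frontier orbitals of the two molecules lie? Partner A has the HOMO of partner A at -5.3 eV at B3LYP-D3(BJ)/def2-SVP, and partner B has the LUMO of partner B at -0.3 eV at B3LYP-D3(BJ)/def2-SVP. The gap from the HOMO of partner B to the LUMO of partner A at B3LYP-D3(BJ)/def2-SVP, 8.2 eV, is larger than the gap from the HOMO of partner A to the LUMO of partner B at B3LYP-D3(BJ)/def2-SVP, 5.0 eV.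

What does the path look like? The path has a single stage, and its saddle point has a single imaginary frequency of 284i cm-1. What does each molecule pay to reach that geometry? The electronic distortion energy of partner A at B3LYP-D3(BJ)/def2-SVP in the gas phase, 21.0 kcal/mol, is larger than that of partner B, 11.6 kcal/mol. Against these costs stands an electronic interaction energy of -16.9 kcal/mol between the two distorted partners at the transition state at B3LYP-D3(BJ)/def2-SVP in the gas phase. Over the whole step the calculation arrives at a -62.5 kcal/mol reaction energy in electronic energy between the separate, relaxed molecules of the two sides at ωB97M-V/def2-TZVP//B3LYP-D3(BJ)/def2-SVP in the gas phase.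

And how high is the barrier? Keeping the structures of the saddle point and of the minima on both sides as B3LYP-D3(BJ)/def2-SVP gave them, the barrier in electronic energy above the separated molecules in the gas phase is 15.8 kcal/mol at B3LYP-D3(BJ)/def2-SVP, 19.9 kcal/mol at B3LYP-D3(BJ)/def2-TZVP, 18.6 kcal/mol at PBE0-D3(BJ)/def2-TZVP, 20.4 kcal/mol at ωB97X-D/6-311+G(d,p) and 20.9 kcal/mol at ωB97M-V/def2-TZVP. The blind forecast of 12.0 kcal/mol for the barrier in electronic energy above the separated molecules at ωB97M-V/def2-TZVP//B3LYP-D3(BJ)/def2-SVP in the gas phase lies 8.9 kcal/mol under the calculated value.

How long are the two forming bonds at the saddle point? The optimised structure has N3-C7 at 2.24 Å at the transition state. The forecast of 2.40 Å for N3-C7 is 0.16 Å longer than the calculated value. The second forming bond appears in the same structure as N4-C8 at 2.09 Å. The forecast of 2.15 Å for N4-C8 is 0.06 Å longer than the calculated value and counts as a hit. For scale, the finished ring has N3-C7 at 1.40 Å at the product end of the path and N4-C8 at 1.43 Å.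

How far have the bonds come by the saddle point? For this question, the charges are IAO charges and the bond orders are of Wiberg's kind, in the IAO basis, at B3LYP-D3(BJ)/def2-SVP. The new bonds appear with a bond order of 0.28 for N3-C7 at the transition state and a bond order of 0.36 for N4-C8. The old framework has a bond order of 1.36 for N3-N5, a bond order of 1.30 for N5-N4 and a bond order of 2.47 for C7-C8. N3-C7 stands at 25% of its change in bond order, and N4-C8 stands at 34% of its change in bond order. The two forming bonds have made 29% of their change in bond order on average. The blind forecast that the transition state would be early holds: the saddle point is early.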